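Exam question: in the step `CC(=O)c1ccc([C@:3]2(C(F)(F)F)[CH2:8][C:4](=O)[O:5]2)cc1>>CC(=O)c1ccc([C:3](C(F)(F)F)=[CH2:8])cc1.O=[C:4]=[O:5]`, which bonds change, between which labelled atoms, and what stands at those atoms?

C3 bears a trifluoromethyl group and a benzene ring that carries an acetyl group para to C3, and its neighbour C8 is a methylene carbon. The step drawn here, read from left to right, is a loss of carbon dioxide from a beta-lactone ([2+2] cycloreversion to an alkene).

The reactant `CC(=O)c1ccc([C@:3]2(C(F)(F)F)[CH2:8][C:4](=O)[O:5]2)cc1` has a four-membered ring made of C3, C8, C4 and O5. In that ring C4 is the carbonyl carbon: it holds a doubly bonded oxygen outside the ring, a single bond to the ring oxygen O5 and a single bond to C8. O5 links C4 to C3. C3 is drawn with a defined configuration in the reactant and with none in the alkene.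

Two separate molecules stand on the product side. The first is the alkene `[CH2:8]=[C:3](c1ccc(C(C)=O)cc1)C(F)(F)F`, with C3 as its substituted end and C8 as its methylene end. The second is carbon dioxide `O=[C:4]=[O:5]`, in which C4 holds O5 and the oxygen that was the carbonyl oxygen of the ring.

Two bonds of the ring break: C8-C4 and C3-O5. The other two ring bonds keep their atoms: C8-C3 rises to a double bond, and O5-C4 rises to a double bond. No pair of atoms that is unbonded in the reactant is bonded in the products.

One set of geometries, optimised at B3LYP-D3(BJ)/def2-SVP, serves both levels; the energies are electronic, in the gas phase; reaction energies are differences between the separate, relaxed molecules of the two sides.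

This step's reaction energy is -11.3 kcal/mol at M06-2X/def2-TZVP and -9.2 kcal/mol at ωB97M-V/def2-TZVP: the reaction energy shifts by +2.1 kcal/mol.

For this class (172 counted steps), the shift has its median at +1.9 kcal/mol; +1.2 kcal/mol to +2.3 kcal/mol holds eight of ten; among those counted, this step lies inside that span.

With a further step of this class in hand, add 1.9 kcal/mol to the value at M06-2X/def2-TZVP, and the result estimates its reaction energy at ωB97M-V/def2-TZVP, allowing 0.7 kcal/mol, as far as that span reaches from the median; such a margin covers the move from one level to the other and says nothing of the error left at the second.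

For this step the rule yields -11.3 kcal/mol plus 1.9 kcal/mol, that is -9.4 kcal/mol; the calculation at ωB97M-V/def2-TZVP has -9.2 kcal/mol, 0.2 kcal/mol away, inside the margin.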